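The ring of atoms in which the bonds change has five members, and the reaction as drawn shows where they come from: `C[CH:5]=[N+:6]=[N-:8].CC(=O)[C:1](C)=[CH2:3]>>CC(=O)[C@@:1]1(C)[C@H:5](C)[N:6]=[N:8][CH2:3]1`. The step drawn here, read from left to right, is a 1,3-dipolar cycloaddition of a diazo compound to an alkene.

Go round that ring by its labels. C5 is the carbon of the diazo compound; it carries a methyl group and one hydrogen, and it is joined to N6, the nitrogen with the formal positive charge. N6 is joined in turn to N8, the end nitrogen with the formal negative charge. The alkene brings the other two ring atoms. C1 carries a methyl group and a carbonyl group that has a methyl group of its own, and C3 is the methylene end of the double bond C1-C3.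

Reading the two sides of the drawing against each other, two bonds form: C5-C1 and N8-C3. C5-N6 drops to a single bond, and C1-C3 drops to a single bond too. On the right-hand side, N6 and N8 stand in the ring joined by a double bond, C1 holds four carbons, and C5 still has its methyl group and its hydrogen. The transition state is s-trans: the oxygen of the carbonyl group on C1 stands on the side of its bond to C1 away from the double bond C1-C3.

Unless something else is named, barriers are counted from the complex of the two partners and given in electronic energy, in the gas phase, at B3LYP-D3(BJ)/def2-SVP. Bond orders are Wiberg bond orders in the IAO basis and charges are IAO charges.

The two new bonds are the ones to watch along the path, so take C5-C1 and N8-C3: once 25% of the stretch of the path in which the bonds change lies behind, the electronic energy at B3LYP-D3(BJ)/def2-SVP in the gas phase has come to 12.1 kcal/mol above the complex of the two partners; C5-C1 measures 2.53 Å (bond order 0.13), N8-C3 measures 2.32 Å (0.19).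

Where on this stretch does the transition state lie? The transition state is reached at 44% of the stretch of the path in which the bonds change.

How high does the calculation put it? The step has a barrier that comes to 15.4 kcal/mol above the complex of the two partners, in electronic energy at B3LYP-D3(BJ)/def2-SVP in the gas phase. Right beside it stands a barrier that comes to 16.9 kcal/mol above the complex of the two partners, in electronic energy at ωB97M-V/def2-TZVP//B3LYP-D3(BJ)/def2-SVP in the gas phase.

Is this transition state early or late? At the transition state the two forming bonds stand, on average, at 35% of their change in bond order; under 40% counts as early and over 60% as late, so it is early; the per cent of the stretch measures something else, the place on the way.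

Along the path the bonds change in one stage.

Back to C5-C1 and N8-C3: once 97% of the stretch of the path in which the bonds change lies behind, the electronic energy at B3LYP-D3(BJ)/def2-SVP in the gas phase has come to 16.1 kcal/mol below the complex of the two partners; C5-C1 measures 1.72 Å (bond order 0.86), N8-C3 measures 1.57 Å (0.94).

The path goes on beyond the point at 97% of that stretch: the energy there is still 7.3 kcal/mol above the minimum at the product end of the path. The step has a reaction energy that comes to -23.4 kcal/mol between the minima at the two ends of the path, in electronic energy at B3LYP-D3(BJ)/def2-SVP in the gas phase. On the same geometries the more reliable ωB97M-V/def2-TZVP gives this step a reaction energy of -32.3 kcal/mol.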